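Which bonds have to be made and which broken when the two molecules in `C[O:8][C:5]CF.C[SiH:3](C)C>>C[O:8][C@H:5](CF)[Si:3](C)(C)C` react, and what sits at C5 and Si3?

C5-Si3 and C5-H3 have to be made, and Si3-H3 has to be broken. The step drawn here, read from left to right, is an insertion of a singlet carbene into the Si-H bond of a hydrosilane. On the left stand two molecules. One is the carbene `C[O:8][C:5]CF`, whose C5 has two neighbours and carries no hydrogen: O8 of a methoxy group, and the carbon of a fluoromethyl group. The other is trimethylsilane, `C[SiH:3](C)C`, whose Si3 bears three methyl groups and H3. On the right stands a single molecule, `C[O:8][C@H:5](CF)[Si:3](C)(C)C`. Its C5 has four different neighbours: O8, the fluoromethyl carbon, Si3 and the former H3. The drawing gives that centre a defined configuration. Si3 now bears the three methyl groups and C5, and the trimethylsilyl group and the methoxy group share one carbon.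

Both levels are run on one set of geometries, from B3LYP-D3(BJ)/def2-SVP; the energies are electronic, in the gas phase; by reaction energy is meant the difference between the separate, relaxed molecules of the two sides. For this step the calculation gives a reaction energy of -75.8 kcal/mol at M06-2X/def2-TZVP and of -74.1 kcal/mol at ωB97M-V/def2-TZVP; the shift is +1.7 kcal/mol. Over 39 counted steps of this class, the same change of level shifts the reaction energy by +1.9 kcal/mol in the median, by +1.4 kcal/mol to +2.4 kcal/mol in eight of ten; this step, one of those counted, lies inside that span. With a further step of this class in hand, its reaction energy at M06-2X/def2-TZVP plus 1.9 kcal/mol stands for the one at ωB97M-V/def2-TZVP, allowing 0.5 kcal/mol, as far as that span reaches from the median; such a margin covers the move from one level to the other and says nothing of the error left at the second. This step by the rule: -75.8 kcal/mol plus 1.9 kcal/mol comes to -73.9 kcal/mol, against -74.1 kcal/mol at ωB97M-V/def2-TZVP, a gap of 0.2 kcal/mol, inside the margin.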